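`C/[N+:2]([CH2-:7])=[CH:6]/C#N.COC[N:5]=[CH2:9]`

We have one position to vary on this board, the group on C6, and four groups to try there: cyano, vinyl, ethyl and methyl. Let us draw the cyano member in full, with its reacting atoms labelled: `C/[N+:2]([CH2-:7])=[CH:6]/C#N.COC[N:5]=[CH2:9]>>COC[N:5]1[C@H:6](C#N)[N:2](C)[CH2:7][CH2:9]1`.

We read the left side slowly. The dipole `[CH2-:7]/[N+:2](C)=[CH:6]\C#N` has N2 as its middle atom, and N2 carries a methyl group of its own along with the formal positive charge. On one side of N2 stands C7, a methylene end with the formal negative charge. On the other side stands C6, joined to N2 by a double bond and bearing the cyano group. The partner imine `[CH2:9]=[N:5]COC` brings N5, which carries the methoxymethyl group, and C9, its methylene carbon.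

Now the right side. Two bonds form, C6-N5 and C7-C9, and N5-C9 and N2-C6 each drop to a single bond. The product `COC[N:5]1[CH2:9][CH2:7][N:2](C)[C@H:6]1C#N` holds a five-membered ring of N2, C7, C9, N5 and C6, with the cyano group still on C6.

The other three members pair that imine with the dipoles `C=C/[CH:6]=[N+:2](\[CH2-:7])C`, `[CH2-:7]/[N+:2](C)=[CH:6]\CC` and `[CH2-:7]/[N+:2](C)=[CH:6]\C`, which carry vinyl, ethyl and methyl on C6. The group that we change stands directly on a reacting atom, the carbon that takes up N5. We reach C7, the other reacting end of the dipole, from C6 through N2.

As drawn, the four fall into two pairs. In the cyano and vinyl members, the atom bonded to C6 carries a multiple bond of its own. In the ethyl and methyl members, the group is a saturated chain.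

Our questions, then, are these. How high is the barrier in each member? Do the two pairs stay apart in those barriers? And which other quantity changes from member to member along with the barrier?

Here the level is ωB97M-V/def2-TZVP//B3LYP-D3(BJ)/def2-SVP in the gas phase, energies are told in electronic energy and a barrier is measured from the separated molecules, save where something else is named. With that agreed, we write the four barriers on the board, in rising order of the barrier in electronic energy above the separated molecules at ωB97M-V/def2-TZVP//B3LYP-D3(BJ)/def2-SVP in the gas phase: the methyl member, -1.9 kcal/mol, and the ethyl member, -1.6 kcal/mol, and the vinyl member, -1.4 kcal/mol, about the same; the cyano member, 4.8 kcal/mol. Those four span a range of 6.7 kcal/mol between the lowest and the highest value of the barrier in electronic energy above the separated molecules at ωB97M-V/def2-TZVP//B3LYP-D3(BJ)/def2-SVP in the gas phase in the series.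

Next we take one other quantity at a time. What does the whole reaction give for each member? In rising order of the reaction energy in electronic energy between the separate, relaxed molecules of the two sides at ωB97M-V/def2-TZVP//B3LYP-D3(BJ)/def2-SVP in the gas phase: the ethyl member, -65.6 kcal/mol; the methyl member, -64.4 kcal/mol; the vinyl member, -63.2 kcal/mol; the cyano member, -55.8 kcal/mol.

Now we look at the saddle point and the two atom pairs that are closing. How long is C6-N5 there? In rising order of the length of C6-N5 at the transition state: the cyano member, 2.48 Å; the methyl member, 2.57 Å, and the ethyl member, 2.59 Å, about the same; the vinyl member, 2.68 Å. And C7-C9? In rising order of the length of C7-C9 at the transition state: the cyano member, 2.12 Å, and the vinyl member, 2.13 Å, about the same; the methyl member, 2.20 Å, and the ethyl member, 2.23 Å, about the same.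

Distances are one measure and bond orders are another: bond orders are Wiberg bond orders in the IAO basis, at B3LYP-D3(BJ)/def2-SVP. How far have the two new bonds come in each member? In the pair with the multiple bond, the two forming bonds have made 32% of their change in bond order on average at the transition state of the cyano member, and the two forming bonds have made 28% of their change in bond order on average at the transition state of the vinyl member. In the pair with the saturated chain, the two forming bonds have made 24% of their change in bond order on average at the transition state of the ethyl member, and the two forming bonds have made 26% of their change in bond order on average at the transition state of the methyl member. The transition state is early in all four members.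

How evenly do the two bonds change? In rising order of the synchronicity at the transition state: the vinyl member, 0.61; the ethyl member, 0.68, and the methyl member, 0.68, and the cyano member, 0.70, about the same. Which of the two new bonds has come further in the vinyl member? C7-C9 is further along than C6-N5 at the transition state of the vinyl member. Each member's transition state is the exo one; the endo paths are not compared here.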